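Which bonds have to be made and broken to get from one side of `CC(C)(C)[C:1](/[CH:6]=[N:4]/C)=[CH:3]/[O:7][C:5](C)=O>>CC(C)(C)/[C:1](=[CH:6]/[N:4](C)[C:5](C)=O)[CH:3]=[O:7]` to the other?

As drawn, from left to right, this step is a 1,5-shift of an acyl group from oxygen to nitrogen.

N4-C5 is the new bond on the product side, and O7-C5 is the bond that is gone. C5 is the carbonyl carbon of an acetyl group, bearing a methyl group and a carbonyl oxygen, and this carbon changes partner in the step. The reactant is an enol ester at one end: O7 links the acetyl group to C3, and C1-C3 is a double bond. At its other end the same molecule is an imine, with N4-C6 as the double bond and a methyl group on N4. The atoms O7, C3, C1, C6 and N4 make a chain of five, and the acetyl group stands on one end of that chain in the reactant and on the other end in the product. C1, in the middle of the chain, bears a tert-butyl group, and C3 and C6 each bear one hydrogen. C3-O7 rises to a double bond and C1-C3 drops to a single bond, which gives the product an aldehyde group at C3. C6-C1 rises to a double bond and N4-C6 drops to a single bond. N4 is an amide nitrogen in the product, and the molecule is an enamide at that end.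

Geometries, harmonic frequencies and energies are all computed at B3LYP-D3(BJ)/def2-SVP in the gas phase; the two reaction energies told here are taken between the reactant and the product, each at its lowest located minimum, as the product side's energy less the reactant side's; in this class one molecule becomes another. In electronic energy the reaction energy is -6.2 kcal/mol, with zero-point energy -5.8 kcal/mol: this step's correction comes to +0.4 kcal/mol. The correction is a change in zero-point energy, the energy that every vibration keeps even at absolute zero: no molecule is gained or lost here, so the correction reflects stiffer or softer vibrations, not more or fewer of them. For the 14,077 computed steps of whatever class in which one molecule becomes another, the largest with 26 non-hydrogen atoms, the median correction is 0.0 kcal/mol, four in five from -0.9 kcal/mol to +1.8 kcal/mol; where no class is known, nothing is added to the electronic reaction energy; keep a margin of 1.8 kcal/mol. Counting this class alone, 156 steps give a median correction of +0.8 kcal/mol, four in five between +0.3 kcal/mol and +1.3 kcal/mol; the step told here stands inside that range. For a further step of the class: add 0.8 kcal/mol to its electronic reaction energy to obtain the one with zero-point energy; margin 0.5 kcal/mol, as far as that range reaches from the median; both margins are on the correction between the two kinds of energy, neither on the level's own error. Here the rule by the count of molecules leaves -6.2 kcal/mol as it stands, and the calculation gives -5.8 kcal/mol: a gap of 0.4 kcal/mol, inside that rule's margin of 1.8 kcal/mol. The class's rule on this step: -6.2 kcal/mol plus 0.8 kcal/mol gives -5.4 kcal/mol, 0.4 kcal/mol from the computed -5.8 kcal/mol, inside the class's margin of 0.5 kcal/mol; the two estimates are equally close.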